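What is the barrier of the step below in two calculations on one set of geometries, where does this step stand among the steps of its class, and what allowance does a next step of that class need? In `COC(=O)[C:4](/[CH:2]=[N:7]/c1cc(F)cc(F)c1)=[N+:6]=[N-:5]>>COC(=O)[c:4]1[cH:2][n:7](-c2cc(F)cc(F)c2)[n:5][n:6]1`, C4 bears the methyl ester group and the diazo group and is bonded to C2, while C2 bears one hydrogen and is doubly bonded to N7, and N7 bears the difluorophenyl ring. The step drawn here, read from left to right, is a ring closure of an alpha-diazoimine to a 1,2,3-triazole.

The only ring in the reactant is this aryl ring, whose two fluorine atoms both stand meta to N7. In the diazo group, N6 is the atom bonded to C4 and carries the formal positive charge, and N5 is the terminal atom and carries the formal negative charge. The open chain therefore runs N5, N6, C4, C2, N7, and its two end atoms are unbonded in the reactant. The one bond that must form is N7-N5, and this new bond closes the chain. N7-C2 drops to a single bond. C2-C4 rises to a double bond, and C4-N6 drops to a single bond. N6-N5 joins the same two atoms on both sides of the arrow and becomes a ring bond. Nothing leaves, so reactant and product are isomers, and neither the ester group nor the aryl ring has a bond that changes.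

The product holds a new five-membered ring of two carbons and three nitrogens, and both formal charges of the diazo group are gone. In this ring, N7 bears the aryl group, C2 bears its hydrogen, and C4 bears the ester group.

The geometries come from B3LYP-D3(BJ)/def2-SVP; the barriers, electronic energies in the gas phase, count from the reactant at its lowest located minimum. 8.4 kcal/mol at B3LYP/def2-SVP, 7.7 kcal/mol at B3LYP-D3(BJ)/def2-SVP: this step's barrier moves by -0.7 kcal/mol between the two. Its class, 65 steps computed alike, has a median of -0.6 kcal/mol for that change, with eight of ten from -1.0 kcal/mol to +0.2 kcal/mol: this step lies inside that span. What to allow for on a next step of this class computed alike: 0.8 kcal/mol around the barrier at B3LYP/def2-SVP with the class's median added, as in eight of ten or more of these steps. For this step the sum is 7.8 kcal/mol and the barrier at B3LYP-D3(BJ)/def2-SVP 7.7 kcal/mol: 0.1 kcal/mol apart, within the allowance; taken as it is, the barrier at B3LYP/def2-SVP misses that at B3LYP-D3(BJ)/def2-SVP by 0.7 kcal/mol; this step is one of the 65 steps counted.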